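The question: in the step `C[B:2](C)[O:3][CH:5]=[CH2:4].C[C@H](F)[CH:8]=[O:9]>>C[C@H](F)[C@H:8]([CH2:4][CH:5]=[O:3])[O:9][B:2](C)C`, which bonds change, how far has each come at the transition state, how high is the barrier and where does the step end?

Start with the drawn structures. B2 carries two methyl groups and is bonded to O3; O3 sits on C5, and C5 is joined by a double bond to the methylene end C4. C8 is an aldehyde carbon with a double bond to O9, and its neighbouring carbon bears a fluorine atom and a methyl group. Partner A is `[CH2:4]=[CH:5][O:3][B:2](C)C`, which bears B2, O3, C4 and C5, and partner B is `C[C@H](F)[CH:8]=[O:9]`, which bears C8 and O9. The step drawn here, read from left to right, is an aldol addition of a boron enolate to an aldehyde over a ring of six in which boron passes from the enolate's oxygen to the aldehyde's.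

Reading the two sides of the drawing, C4-C8 forms, B2-O9 forms and O3-B2 breaks. C5-O3 rises to a double bond, C4-C5 drops to a single bond, and O9-C8 drops to a single bond. The open questions come from this list. Do these changes pass in a single stage? Which of the new bonds has come further at the saddle point? And which partner gives electrons to the other?

Geometry comes next. In the calculation, the reacting atoms form a ring of six atoms at the transition state, in a chair shape. The optimised structure has C4-C8 at 2.27 Å and B2-O9 at 1.59 Å and O3-B2 at 1.56 Å at the transition state. For comparison, the breaking bond begins with O3-B2 at 1.38 Å at the reactant end of the path. The new bonds end with C4-C8 at 1.52 Å at the product end of the path and B2-O9 at 1.37 Å.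

Charges are IAO charges and bond orders are Wiberg bond orders in the IAO basis, at B3LYP-D3(BJ)/def2-SVP. How far has each bond travelled? C4-C8 stands at 31% of its change in bond order at the transition state, B2-O9 stands at 55% of its change in bond order, and O3-B2 stands at 37% of its change in bond order. B2-O9 is further along than C4-C8 at the transition state, and at the transition state, O3-B2 is less advanced than B2-O9. Beside these, the saddle point has C5-O3 with a bond order of 1.26 at the transition state, C4-C5 with a bond order of 1.54 and O9-C8 with a bond order of 1.44.

Where between reactant and product does this structure lie? The three forming and breaking bonds have made 41% of their change in bond order on average, and the transition state is central. As for the number of stages, the path has a single stage, with a synchronicity of 0.83 at the transition state.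

Now the electrons. On the orbitals, the gap from the HOMO of partner A to the LUMO of partner B at B3LYP-D3(BJ)/def2-SVP, 5.5 eV, is smaller than the gap from the HOMO of partner B to the LUMO of partner A at B3LYP-D3(BJ)/def2-SVP, 7.1 eV. In the charges, partner B has given up 0.08 e of charge at the transition state, and partner A has taken up 0.08 e of charge at the transition state.

That leaves the energy. What follows is free energy (harmonic, 1 M) at ωB97M-V/def2-TZVP on geometries from B3LYP-D3(BJ)/def2-SVP in the gas phase, with each barrier counted from the complex of the two partners, wherever nothing else is named. The calculation gives a barrier of 14.9 kcal/mol in free energy (harmonic, 1 M) above the complex of the two partners at ωB97M-V/def2-TZVP//B3LYP-D3(BJ)/def2-SVP in the gas phase. The step closes with a reaction energy that comes to -19.8 kcal/mol in free energy (harmonic, 1 M) between the minima at the two ends of the path at ωB97M-V/def2-TZVP//B3LYP-D3(BJ)/def2-SVP in the gas phase.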